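The forecaster thought at once of a cycloaddition in which a four-carbon unit and a two-carbon unit would close a new ring in a single event. Let us put the structures on the board before we go on with its reasoning. As for the names, partner A is `[CH2:8]=[CH:7][C:4](=[CH2:5])C(F)(F)F`, which bears C4, C5, C7 and C8, and partner B is `O=C1[CH:2]=[CH:1]C(=O)N1`, which bears C1 and C2. In partner A the trifluoromethyl group stands on C4, an inner carbon, and C5 and C8 are the two methylene ends. In partner B the atoms C1 and C2 are joined by the ring double bond, each next to a carbonyl group of the imide. Reading the product, C8-C2 forms and C5-C1 forms, and the six reacting atoms make up a ring of six at the endo transition state. C7-C4 rises to a double bond, while C8-C7, C4-C5 and C2-C1 each drop to a single bond.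

Now the rest of the forecast. The forecaster reasoned that the trifluoromethyl group would pull electrons out of its partner, and it reasoned that the imide partner would be short of electrons as well. With both partners alike in that respect, it expected a wide frontier gap and a barrier raised against that of an unsubstituted analogue. It expected the cost of bringing two molecules into one to come on top in the free energy. On the two new bonds, the forecaster argued that the end next to the substituted carbon should have the reduced coefficient. The bond at C5 was therefore expected to be the longer one and the bond at C8 the shorter one. The forecaster judged that the product would lie well below the reactants in energy, so it expected a transition state on the early side.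

We turn to the geometry of the saddle point, one bond after the other. The optimised structure has C8-C2 at 2.28 Å at the transition state. For this bond, the forecast of 2.22 Å for C8-C2 came out 0.06 Å too short, which counts as a hit. At the other methylene end we find C5-C1 at 2.27 Å. The forecast of 2.32 Å for C5-C1 came out 0.05 Å too long, which counts as a hit.

Next we ask how far the bonding has come there, and for that we need a convention: by bond order is meant the Wiberg bond order in the IAO basis, by charge the IAO charge, at B3LYP-D3(BJ)/def2-SVP. In these terms, on average the two forming bonds stand at 32% of their change in bond order at the transition state. Among the bonds of the old pi systems, the saddle point shows a C7-C4 bond order of 1.32 and a C2-C1 bond order of 1.48. On where the saddle point lies along the path, the blind forecast that the transition state would be early holds: the transition state is early.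

What remains is the height of the climb. We fix how the energies are quoted: the level is ωB97M-V/def2-TZVP//B3LYP-D3(BJ)/def2-SVP in the gas phase and the energies are given in free energy (low modes after Grimme, 1 atm), unless something else is named; a barrier is counted from the separated molecules. The frontier orbitals come in here, and the gap from the HOMO of partner A to the LUMO of partner B at B3LYP-D3(BJ)/def2-SVP, 4.3 eV, is smaller than the gap from the HOMO of partner B to the LUMO of partner A at B3LYP-D3(BJ)/def2-SVP, 6.1 eV. If we split the electronic barrier into its parts, the 16.5 kcal/mol of electronic energy to distort partner A, the 7.7 kcal/mol of electronic energy to distort partner B and the electronic interaction energy of -19.5 kcal/mol between them add up to the barrier of 4.7 kcal/mol in electronic energy above the separated molecules at B3LYP-D3(BJ)/def2-SVP in the gas phase. The overall balance of the reaction is a -33.5 kcal/mol reaction energy in free energy (low modes after Grimme, 1 atm) between the separate, relaxed molecules of the two sides at ωB97M-V/def2-TZVP//B3LYP-D3(BJ)/def2-SVP in the gas phase. For the climb itself the calculation gives a barrier of 27.0 kcal/mol in free energy (low modes after Grimme, 1 atm) above the separated molecules at ωB97M-V/def2-TZVP//B3LYP-D3(BJ)/def2-SVP in the gas phase. Set against that number, the blind forecast of 28.0 kcal/mol for the barrier in free energy (low modes after Grimme, 1 atm) above the separated molecules at ωB97M-V/def2-TZVP//B3LYP-D3(BJ)/def2-SVP in the gas phase came out 1.0 kcal/mol too high, which counts as a hit.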